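`C[C:2](=O)[O:9]/[CH:3]=[CH:6]\[CH:1]=[N:5]\C1CCC1`

Start with what you can read off the drawing. C2 is an acetyl carbon: it carries a methyl group and a carbonyl oxygen, and its third neighbour is O9. O9 sits on C3, which is double-bonded to C6. At the other end of the chain, C1 is joined to C6 and double-bonded to N5, and N5 carries a cyclobutyl group. Here is the step as drawn: `C[C:2](=O)[O:9]/[CH:3]=[CH:6]\[CH:1]=[N:5]\C1CCC1>>C[C:2](=O)[N:5](C1CCC1)/[CH:1]=[CH:6]\[CH:3]=[O:9]`. As drawn, from left to right, this step is a 1,5-shift of an acyl group from oxygen to nitrogen. Which bonds must change? N5-C2 forms and O9-C2 breaks. Along the chain, C3-O9 rises to a double bond, C1-C6 rises to a double bond, N5-C1 drops to a single bond, and C6-C3 drops to a single bond.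

What should you look for from the structures alone? The forecaster reasoned that N5 would add to C2 as at a carbonyl carbon. It reasoned that this addition would run ahead of the departure of O9, so N5-C2 should change before O9-C2. The forecaster pictured a stretch like an addition and then a stretch like a cleavage, both through a single saddle. That saddle was expected to sit roughly midway. The forecaster thought the ring would be easy to close and the imine nitrogen moderately nucleophilic, and it guessed a barrier from these two points.

Now follow the path. Energies are given in electronic energy at B3LYP-D3(BJ)/def2-SVP in the gas phase, unless something else is named, and a barrier is counted from the minimum at the reactant end of the path. The bond orders are of Wiberg's kind, in the IAO basis and the charges are IAO charges. Where does the transition state lie? The transition state lies at 37% of the stretch of the path in which the bonds change. Put your eye on N5-C2 and O9-C2 there: 37% into the stretch of the path in which the bonds change, the electronic energy at B3LYP-D3(BJ)/def2-SVP in the gas phase stands at 5.1 kcal/mol above the minimum at the reactant end of the path; N5-C2 is 1.87 Å long (bond order 0.45), O9-C2 is 1.58 Å long (0.65). The blind forecast that the transition state would be central does not hold: judged by how far the bond changes have come at the transition state, 36% on average (under 40% early, over 60% late), the transition state is early; the per cent of the stretch says where it lies on the way, which is another measure.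

How high is the climb? The calculation has a barrier of 7.1 kcal/mol in electronic energy above the minimum at the reactant end of the path at ωB97M-V/def2-TZVP//B3LYP-D3(BJ)/def2-SVP in the gas phase. Beside it stands a barrier of 5.1 kcal/mol in electronic energy above the minimum at the reactant end of the path at B3LYP-D3(BJ)/def2-SVP in the gas phase. The blind forecast of 24.0 kcal/mol for the barrier in electronic energy above the minimum at the reactant end of the path at B3LYP-D3(BJ)/def2-SVP in the gas phase was 18.9 kcal/mol too high.

Do N5-C2 and O9-C2 change together or one after the other? N5-C2 is half changed at 42% of the stretch of the path in which the bonds change, and O9-C2 is half changed at 46% of that stretch. The blind forecast that N5-C2 would change before O9-C2 along the path stays open: the calculation does not settle it. As for the shape of the whole path, the forecast that the path would run in two stages does not hold: along the path the bonds change in one stage.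

Go back to C2 with its neighbours N5 and O9: 99% into the stretch of the path in which the bonds change, the electronic energy at B3LYP-D3(BJ)/def2-SVP in the gas phase stands at 10.2 kcal/mol below the minimum at the reactant end of the path; N5-C2 is 1.45 Å long (bond order 0.96), O9-C2 is 2.54 Å long (0.05). At 99% of that stretch the path is not yet at its end: the energy there lies 2.3 kcal/mol above the minimum at the product end of the path. The calculation finds a -12.5 kcal/mol reaction energy in electronic energy between the minima at the two ends of the path at B3LYP-D3(BJ)/def2-SVP in the gas phase.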